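As drawn, the dipole `[CH2-:2][N+:9]#[C:1]c1ccc(OC)cc1` carries a para-methoxyphenyl ring on C1, while its other carbon end, C2, is a bare methylene with a formal negative charge next to the positive N9. In the partner `[CH2:5]=[CH:8]OC` a methoxy group sits on C8, and C5 is an unsubstituted methylene end. In the product `COc1ccc([C:1]2=[N:9][CH2:2][C@@H:8](OC)[CH2:5]2)cc1` C1-C5 and C2-C8 are new bonds. They close a five-membered ring that keeps a double bond from C1 to N9 and bears the methoxy group on C8.

From these structures the forecaster reasoned that both partners are rich in electrons. It expected such a pair to be a poor electronic match, so that the barrier should exceed that of an electron-poor alkene. The forecaster thought that conjugation with the aryl ring would steady the dipole and make it somewhat slower to react. For the reaction energy it expected a strongly negative value, since a high-energy dipole would be consumed and two sigma bonds would replace pi bonding. The forecaster assumed that the ring would form free of penalty, and that the stabilised dipole would trim the energy release somewhat.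

Before any value is quoted a convention is needed: energies are given in electronic energy at ωB97M-V/def2-TZVP//B3LYP-D3(BJ)/def2-SVP in the gas phase, unless something else is named, and a barrier is counted from the separated molecules. The calculation finds an 11.5 kcal/mol barrier in electronic energy above the separated molecules at ωB97M-V/def2-TZVP//B3LYP-D3(BJ)/def2-SVP in the gas phase. On the height of this saddle point, the blind forecast of 12.0 kcal/mol for the barrier in electronic energy above the separated molecules at ωB97M-V/def2-TZVP//B3LYP-D3(BJ)/def2-SVP in the gas phase lies 0.5 kcal/mol over the calculated value and counts as a hit. The blind forecast of -58.0 kcal/mol for the reaction energy in electronic energy between the separate, relaxed molecules of the two sides at ωB97M-V/def2-TZVP//B3LYP-D3(BJ)/def2-SVP in the gas phase lies 15.8 kcal/mol over the calculated value.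

The same saddle point can be quoted in other kinds of energy. As a first correction, going from electronic energy to electronic energy with zero-point energy at B3LYP-D3(BJ)/def2-SVP in the gas phase moves the barrier, counted from the separated molecules, by 0.7 kcal/mol, which counts as about the same. The enthalpy of activation is the difference in heat content between saddle point and starting point, that is, the electronic energy with zero-point and thermal terms added. For this step, going from electronic energy to enthalpy at B3LYP-D3(BJ)/def2-SVP in the gas phase moves the barrier, counted from the separated molecules, by 0.4 kcal/mol, which counts as about the same. The free energy is another matter: going from electronic energy to free energy (harmonic, 1 atm) at B3LYP-D3(BJ)/def2-SVP in the gas phase raises the barrier, counted from the separated molecules, by 12.4 kcal/mol. With the low modes treated after Grimme, going from electronic energy to free energy (low modes after Grimme, 1 atm) at B3LYP-D3(BJ)/def2-SVP in the gas phase raises the barrier, counted from the separated molecules, by 13.6 kcal/mol. Changing the standard state of the harmonic value leads to a 22.0 kcal/mol barrier in free energy (harmonic, 1 M) above the separated molecules at ωB97M-V/def2-TZVP//B3LYP-D3(BJ)/def2-SVP in the gas phase.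

There remains the question from where the barrier is counted. With the other starting point, the step has a 16.0 kcal/mol barrier in electronic energy above the complex of the two partners at ωB97M-V/def2-TZVP//B3LYP-D3(BJ)/def2-SVP in the gas phase. At the level of the geometries, counted from the complex of the two partners the barrier in electronic energy at B3LYP-D3(BJ)/def2-SVP in the gas phase is 6.0 kcal/mol higher than counted from the separated molecules. The depth of the complex is no sharp number here: in a double-zeta basis close partners borrow each other's basis functions, and that lowers both the complex and the transition state by a few kcal/mol against the separated molecules.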